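The bonds to be made and broken carry their atom labels in the reaction as drawn: `CC(=O)[C:6]#[N+:1][O-:2].CCN(C)[C:8]#[N:9]>>CCN(C)[c:8]1[o:2][n:1][c:6](C(C)=O)[n:9]1`. As drawn, from left to right, this step is a 1,3-dipolar cycloaddition of a nitrile oxide to a nitrile. Which bonds have to be made? Two: C6-N9 and O2-C8. And which have to break? As drawn, none breaks outright. Look at what you start from. On the left stands a chain of three atoms, C6, N1 and O2. C6 is triple-bonded to N1, N1 bears a formal positive charge, and O2 bears a formal negative charge. C6 also carries an acetyl group, a carbonyl carbon with a methyl group on it, and that group stays intact from left to right. The other molecule is a nitrile: C8 is triple-bonded to N9, and C8 also carries a nitrogen that bears one ethyl and one methyl group. Which end of the nitrile meets which end of the chain? The labels tell you: N9 bonds to C6, and C8 bonds to O2. What becomes of the two triple bonds? C6-N1 drops to a double bond, and N9-C8 drops to a double bond. What about N1-O2? It is drawn as a single line on both sides of the arrow. Now the product, an oxadiazole. What is new in it is a ring of five atoms, closed by C6-N9 and O2-C8, and the formal charges are gone. C6 now bears the acetyl group on that ring, and C8 the nitrogen with its ethyl and methyl groups. Gas phase, electronic energies, barriers from the separated molecules; the geometries come from B3LYP-D3(BJ)/def2-SVP. The barrier of this step: 10.8 kcal/mol at B3LYP/def2-SVP; 5.5 kcal/mol at B3LYP-D3(BJ)/def2-SVP; the move, -5.3 kcal/mol. Eight of ten of the 56 steps of its class computed alike show a move between -5.7 kcal/mol and -4.2 kcal/mol, with a median of -4.9 kcal/mol: this step lies inside that span. Add the class's median to a barrier at B3LYP/def2-SVP: in eight of ten or more of these steps the sum lay within 0.8 kcal/mol of the barrier at B3LYP-D3(BJ)/def2-SVP; on a next step of the class allow for as much. For this step the sum is 5.9 kcal/mol and the barrier at B3LYP-D3(BJ)/def2-SVP 5.5 kcal/mol: 0.4 kcal/mol apart, within the allowance; without the median added the miss is 5.3 kcal/mol; this step is one of the 56 steps counted.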